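At the reactant end nothing has changed yet, and there are simply two molecules to look at. One is `[CH:4]#[N+:5][NH-:2]`, a chain of three heavy atoms: the carbon C4 carries one hydrogen, the middle nitrogen N5 is drawn with a positive charge, and the end nitrogen N2 carries one hydrogen and the negative charge. The other is `C[C:6](C)=[CH:7]C#N`, an alkene. Its carbon C6 bears two methyl groups, and its carbon C7 bears a hydrogen and the cyano group.

The product is `C[C:6]1(C)[CH:4]=[N:5][NH:2][C@@H:7]1C#N`, a ring of five atoms as drawn. Reading round it tells which bonds are needed. C4-C6 forms, which joins the carbon end of the three-atom chain to the carbon with the two methyl groups. N2-C7 forms, which joins the nitrogen end to the carbon with the cyano group. In the drawn structures C6-C7 drops to a single bond, and the bond C4-N5 is drawn triple in the starting material and double in the ring. The reacting atoms C4, N5, N2, C7 and C6 make up a ring of five atoms at the transition state.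

That leaves several things open. How many stages does the path have? Where along it does the transition state lie? How high is the climb? And how far apart do the two pairs of atoms stand at each end of the stretch in which the bonds change?

Two conventions are needed to read what comes next. On bonding, bond orders are Wiberg bond orders in the IAO basis and charges are IAO charges. On energies, barriers are counted from the complex of the two partners; unless something else is named they are given in electronic energy, in the gas phase, at B3LYP-D3(BJ)/def2-SVP.

As to the form of the path, the path has a single stage. The place to start is the beginning of the stretch, with an eye on the two gaps that must close, carbon to carbon and nitrogen to carbon: at 3% of the stretch of the path in which the bonds change the electronic energy at B3LYP-D3(BJ)/def2-SVP in the gas phase is 7.5 kcal/mol above the complex of the two partners, with C4-C6 at 2.60 Å (bond order 0.07), N2-C7 at 2.72 Å (0.04).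

Next comes the top of the path. For its position, the transition state lies at 32% of the stretch of the path in which the bonds change, and judged by how far the bond changes have come, the transition state is early. The climb to that point comes out as a barrier in electronic energy above the complex of the two partners at B3LYP-D3(BJ)/def2-SVP in the gas phase that comes to 13.0 kcal/mol. Single-point energies on the same geometries give a barrier in electronic energy above the complex of the two partners at ωB97M-V/def2-TZVP//B3LYP-D3(BJ)/def2-SVP in the gas phase that comes to 14.2 kcal/mol.

Beyond the top, the thing to follow is each new bond on its own scale of progress. For the carbon-carbon contact, C4-C6 is half changed at 43% of the stretch of the path in which the bonds change. For the nitrogen-carbon contact, N2-C7 is half changed at 57% of that stretch.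

What remains is the product end, where the two gaps have become ring bonds and the energy can be set against the starting complex: at 100% of the stretch of the path in which the bonds change the electronic energy at B3LYP-D3(BJ)/def2-SVP in the gas phase is 36.8 kcal/mol below the complex of the two partners, with C4-C6 at 1.54 Å (bond order 0.96), N2-C7 at 1.66 Å (0.88).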